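The ethoxy member: `CC(=O)[N-:2][N+:1](C)=[CH2:7].CCO[C:3]#[CH:4]>>CCO[C:3]1=[CH:4][N:2](C(C)=O)[N:1](C)[CH2:7]1`

The methyl member: `CC(=O)[N-:2][N+:1](C)=[CH2:7].C[C:3]#[CH:4]>>CC(=O)[N:2]1[N:1](C)[CH2:7][C:3](C)=[CH:4]1`

Taken from left to right as drawn, each of the two reactions is a 1,3-dipolar cycloaddition of an azomethine imine to an alkyne.

Same in both members: the charged molecule on the left-hand side, the azomethine imine. N2 carries the acetyl group and a formal minus charge, N1 carries a methyl group and a formal plus charge, and N1 is double-bonded to the methylene carbon C7. Its partner on the left-hand side is an alkyne, C3 triple-bonded to C4, with a hydrogen on C4. The right-hand side of each reaction is a neutral five-membered ring. Ring order: C3, C4, N2, N1, C7. Two bonds form, the same two in both members: C7-C3 and N2-C4. No pair of atoms bonded on the left is unbonded on the right. As drawn, C7-N1 drops to a single bond, C3-C4 is triple on the left and double on the right, and the formal charges on N1 and N2 are gone.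

Now the one change between the members, the group on C3. In the ethoxy member it is an ethoxy group, joined through its oxygen; in the methyl member it is a methyl group. On both sides of each reaction it sits directly on C3, an atom whose bonds change: on the left on the alkyne carbon with no hydrogen, on the right on the ring carbon bonded to C7 and double-bonded to C4.

Both reaction energies are defined alike: the difference between the separate, relaxed molecules of the two sides, with the left-hand side subtracted; reactants and products keep their gas-phase structures, and the solvent model is applied to these in a single-point calculation; a difference of 1.0 kcal/mol or less is too close to call; above that, the lower reaction energy is the more negative or less positive one; neither the kind of energy nor the level changes: each number is an electronic reaction energy at B3LYP-D3(BJ)/def2-SVP.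

The reaction energies in the gas phase are -71.2 kcal/mol (the ethoxy member) and -63.5 kcal/mol (the methyl member), so that the ethoxy member lies 7.7 kcal/mol lower.

The ethoxy member has a reaction energy of -68.9 kcal/mol in a conductor-like polarizable continuum model of toluene, the methyl member one of -61.0 kcal/mol: a difference of 7.9 kcal/mol, and the ethoxy member lies lower.

The methyl member's reaction energy less the ethoxy member's equals the energy of an exchange on paper, in which the methyl member's reaction runs forwards and the ethoxy member's backwards.

As the medium changes, the ethoxy member's reaction energy shifts by +2.3 kcal/mol, the methyl member's by +2.5 kcal/mol: the difference goes from +7.7 kcal/mol to +7.9 kcal/mol, a change of 0.2 kcal/mol.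

For this class the count runs over 263 pairs, which draw on 257 reactions: the median shift of a reaction energy is 3.1 kcal/mol in size, the median change of a difference 0.3 kcal/mol; eight in ten differences change by 0.7 kcal/mol or less; a lower member is named in the gas phase in 197 pairs; in the conductor-like model of toluene that member stays lower in 191, gives way in none, and the call is too close in 6; this pair was itself counted for the class.

Given a further pair from this class, the difference in the gas phase is kept as the estimate in the conductor-like model of toluene, with 0.7 kcal/mol either way covering eight cases out of ten; in 191 of the 197 ranked pairs the lower member stays the same; for a single reaction energy the median shift is 3.1 kcal/mol: at least twice a difference's 0.3 kcal/mol; agreement between the two settings is counted; the accuracy of the continuum model is a separate matter.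

For this pair the rule is off by 0.2 kcal/mol, a miss within the 0.7 kcal/mol that covers eight pairs in ten; the ethoxy member stays the lower member, in the gas phase and in the conductor-like model of toluene.

How often such an estimate holds was counted on some computed cases of the class; for further cases it may hold less often.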